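The discussion starts at the reactant end of the path, with every bond as drawn on the left of `C[S@@:4]([CH2:3][CH:1]=[CH2:5])=[N:6]S(=O)(=O)C#N>>C[S:4][N:6](S(=O)(=O)C#N)[CH2:5][CH:1]=[CH2:3]`. The step drawn here, read from left to right, is a [2,3] rearrangement of an allyl sulfilimine to an N-allyl sulfenamide.

On the left, S4 carries a methyl group, the methylene carbon C3 and a double bond to N6. N6 bears a sulfonyl group, and that sulfonyl group carries a cyano group. C3 is joined to C1, and C1 is joined by a double bond to the terminal methylene carbon C5. On the right, S4 keeps its methyl group and holds N6 by a single bond, N6 keeps its sulfonyl group, and the three carbons are attached to N6 through C5. Two bonds are at stake as drawn: C3-S4 breaks and C5-N6 forms. Within the three carbons, C5-C1 drops to a single bond and C1-C3 rises to a double bond. What remains open is how high the path climbs, where along it the transition state lies, and how the two bonds share out the change in time.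

The energies need a convention. Unless something else is named, barriers are counted from the minimum at the reactant end of the path and given in electronic energy, in the gas phase, at B3LYP-D3(BJ)/def2-SVP. The changes in bonding need one too. Bond orders are Wiberg bond orders in the IAO basis.

The atoms to look at on the climb are C5 and N6 on one side, C3 and S4 on the other. In the calculation, once 23% of the stretch of the path in which the bonds change lies behind, the electronic energy at B3LYP-D3(BJ)/def2-SVP in the gas phase has come to 9.3 kcal/mol above the minimum at the reactant end of the path; C5-N6 measures 2.55 Å (bond order 0.12), C3-S4 measures 2.22 Å (0.58).

Where does the transition state lie? The transition state comes at 44% of the stretch of the path in which the bonds change. How far have the two bonds come there, by their bond orders? The two forming and breaking bonds have made 40% of their change in bond order at the transition state, on average: by that measure (under 40% early, over 60% late) it is central; where it lies on the way, in per cent of the stretch, is another measure. And which of the two has gone further? At the transition state, C5-N6 is less advanced than C3-S4.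

What height does this saddle point reach? The calculation gives an 11.4 kcal/mol barrier at B3LYP-D3(BJ)/def2-SVP in the gas phase, in electronic energy, above the minimum at the reactant end of the path. Beside it stands a 21.0 kcal/mol barrier at ωB97M-V/def2-TZVP//B3LYP-D3(BJ)/def2-SVP in the gas phase, in electronic energy, above the minimum at the reactant end of the path.

Do C3-S4 and C5-N6 change together, or one after the other? Along the path C3-S4 changes before C5-N6. C3-S4 is half changed at 40% of the stretch of the path in which the bonds change, and C5-N6 is half changed at 64% of that stretch. Along the path the bonds change in one stage.

The same two pairs of atoms, C5 and N6, C3 and S4, are the ones to read past the saddle point. In the computed path, once 97% of the stretch of the path in which the bonds change lies behind, the electronic energy at B3LYP-D3(BJ)/def2-SVP in the gas phase has come to 7.2 kcal/mol below the minimum at the reactant end of the path; C5-N6 measures 1.58 Å (bond order 0.87), C3-S4 measures 2.88 Å (0.04).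

At 97% of that stretch the path is not yet at its end: the energy there lies 16.1 kcal/mol above the minimum at the product end of the path. The step comes out with a -23.3 kcal/mol reaction energy at B3LYP-D3(BJ)/def2-SVP in the gas phase, in electronic energy, between the minima at the two ends of the path. A basis as small as def2-SVP describes oxidised sulfur poorly. B3LYP-D3(BJ)/def2-SVP puts this step's reaction energy too low: on the same geometries ωB97M-V/def2-TZVP gives -16.2 kcal/mol.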